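Start with the drawing: `CC[CH:2]=[N+:6]=[N-:4].CO[C:5]#[CH:7]>>CC[C@@H:2]1[N:6]=[N:4][C:5](OC)=[CH:7]1`. On the left, C2 is the carbon end of the diazo unit, and it carries an ethyl group and one hydrogen. N6 is the middle nitrogen, and N4 is the end nitrogen. In the other molecule, C5 carries a methoxy group through its oxygen, while C7 at the far end of the triple bond carries only a hydrogen. On the right, C2-C7 and N4-C5 are the two new bonds, C2-N6 drops to a single bond, and C5-C7 drops to a double bond. The drawn product holds a ring of five atoms, with the ethyl group still on C2 and the methoxy group still on C5.

As drawn, from left to right, this step is a 1,3-dipolar cycloaddition of a diazo compound to an alkyne.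

The forecaster reasoned that the carbon end of the diazo unit would push electrons into the alkyne. It reasoned that the methoxy group would work against that push and make the barrier somewhat taller. The forecaster thought that pairing C2 with C7 and N4 with C5 would still give a favourable match of charges, but it was mistaken about C2 and C7, which are both electron-rich, nucleophilic ends. The ethyl group on C2 should have only a small effect on the barrier. For the overall energy, the forecaster reasoned that two pi bonds would be traded for two sigma bonds. It expected the loss of the diazo unit to be strongly favourable. It thought that conjugation of the new ring double bond with the methoxy oxygen would help as well.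

How high is the climb, then? What follows is electronic energy at ωB97M-V/def2-TZVP on geometries from B3LYP-D3(BJ)/def2-SVP in the gas phase, with each barrier counted from the separated molecules, wherever nothing else is named. For this saddle point the calculation gives a barrier of 15.1 kcal/mol at ωB97M-V/def2-TZVP//B3LYP-D3(BJ)/def2-SVP in the gas phase, in electronic energy, above the separated molecules. The blind forecast of 14.0 kcal/mol for the barrier in electronic energy above the separated molecules at ωB97M-V/def2-TZVP//B3LYP-D3(BJ)/def2-SVP in the gas phase turned out 1.1 kcal/mol too low, which counts as a hit.

The same saddle point can be quoted in other ways. Going from electronic energy to electronic energy with zero-point energy at B3LYP-D3(BJ)/def2-SVP in the gas phase raises the barrier, counted from the separated molecules, by 1.1 kcal/mol. This puts the step at a barrier of 16.2 kcal/mol at ωB97M-V/def2-TZVP//B3LYP-D3(BJ)/def2-SVP in the gas phase, in electronic energy with zero-point energy, above the separated molecules.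

The enthalpy of activation is the heat that must go in, at constant pressure, to take the separated molecules up to the saddle point. Going from electronic energy to enthalpy at B3LYP-D3(BJ)/def2-SVP in the gas phase moves the barrier, counted from the separated molecules, by 0.5 kcal/mol: the two values count as about the same. The step stands at a barrier of 15.6 kcal/mol at ωB97M-V/def2-TZVP//B3LYP-D3(BJ)/def2-SVP in the gas phase, in enthalpy, above the separated molecules.

Free energy is the next stop. Here, going from electronic energy to free energy (harmonic, 1 atm) at B3LYP-D3(BJ)/def2-SVP in the gas phase raises the barrier, counted from the separated molecules, by 13.3 kcal/mol. That gives a barrier of 28.4 kcal/mol at ωB97M-V/def2-TZVP//B3LYP-D3(BJ)/def2-SVP in the gas phase, in free energy (harmonic, 1 atm), above the separated molecules. Handling the low modes differently gives a barrier of 28.8 kcal/mol at ωB97M-V/def2-TZVP//B3LYP-D3(BJ)/def2-SVP in the gas phase, in free energy (low modes after Grimme, 1 atm), above the separated molecules. Last comes the standard state, where the same saddle point stands at a barrier of 26.5 kcal/mol at ωB97M-V/def2-TZVP//B3LYP-D3(BJ)/def2-SVP in the gas phase, in free energy (harmonic, 1 M), above the separated molecules and at a barrier of 26.9 kcal/mol at ωB97M-V/def2-TZVP//B3LYP-D3(BJ)/def2-SVP in the gas phase, in free energy (low modes after Grimme, 1 M), above the separated molecules.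

Where does the step lead? The step shows a reaction energy of -61.6 kcal/mol at B3LYP-D3(BJ)/def2-SVP in the gas phase, in electronic energy, between the minima at the two ends of the path. The calculation adds a reaction energy of -65.4 kcal/mol at ωB97M-V/def2-TZVP//B3LYP-D3(BJ)/def2-SVP in the gas phase, in electronic energy, between the minima at the two ends of the path. The path closes on a reaction energy of -69.4 kcal/mol at ωB97M-V/def2-TZVP//B3LYP-D3(BJ)/def2-SVP in the gas phase, in electronic energy, between the separate, relaxed molecules of the two sides. The blind forecast of -50.0 kcal/mol for the reaction energy in electronic energy between the separate, relaxed molecules of the two sides at ωB97M-V/def2-TZVP//B3LYP-D3(BJ)/def2-SVP in the gas phase turned out 19.4 kcal/mol too high.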